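Reading the left side of `C1CC1[C:8]([CH:6]=[CH2:3])=[CH2:7].CO/[CH:2]=[CH:9]/C#N>>CO[C@@H:2]1[CH2:7][C:8](C2CC2)=[CH:6][CH2:3][C@H:9]1C#N` the way I read any scheme, I look at what sits on the carbons that will react. In the diene, C8 carries a cyclopropyl group, and C7 next to it is a methylene end. C3 is the other methylene end, attached to C6, which bears only hydrogen. In the other molecule, C2 carries a methoxy group and C9 carries a cyano group. Two bonds must form, C3-C9 and C7-C2, and the product has a six-membered ring. C6-C8 rises to a double bond. C3-C6 drops to a single bond, as do C8-C7 and C9-C2.

As drawn, from left to right, this step is a Diels-Alder reaction.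

The saddle point and the minima on both sides were optimised at B3LYP-D3(BJ)/def2-SVP, and the saddle point is endo, taking the cyano group as reference. There, the reacting atoms form a ring of six atoms. Every other level here is a single point on those structures. How high is the barrier, and how far does the number differ from level to level? What does the reaction energy come to at each one?

For all that comes next, unless the sentence names something else, read every energy as electronic energy at B3LYP-D3(BJ)/def2-SVP in the gas phase and every barrier as measured from the separated molecules. The starting figure is a barrier of 18.5 kcal/mol at B3LYP-D3(BJ)/def2-SVP in the gas phase, in electronic energy, above the separated molecules. Across the whole step the calculation has a -39.2 kcal/mol reaction energy at B3LYP-D3(BJ)/def2-SVP in the gas phase, in electronic energy, between the separate, relaxed molecules of the two sides.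

The next level on the same structures is B3LYP/def2-SVP. The single point there yields a barrier of 29.2 kcal/mol at B3LYP/def2-SVP//B3LYP-D3(BJ)/def2-SVP in the gas phase, in electronic energy, above the separated molecules. For the whole step it yields a -32.2 kcal/mol reaction energy at B3LYP/def2-SVP//B3LYP-D3(BJ)/def2-SVP in the gas phase, in electronic energy, between the separate, relaxed molecules of the two sides. Going from B3LYP-D3(BJ)/def2-SVP to B3LYP/def2-SVP//B3LYP-D3(BJ)/def2-SVP, in electronic energy in the gas phase, raises the barrier, counted from the separated molecules, by 10.7 kcal/mol.

Now I keep that name and change the basis set, which brings in B3LYP/6-31G(d). The climb comes out as a barrier of 28.7 kcal/mol at B3LYP/6-31G(d)//B3LYP-D3(BJ)/def2-SVP in the gas phase, in electronic energy, above the separated molecules. The overall step stands at a -32.4 kcal/mol reaction energy at B3LYP/6-31G(d)//B3LYP-D3(BJ)/def2-SVP in the gas phase, in electronic energy, between the separate, relaxed molecules of the two sides. Going from B3LYP-D3(BJ)/def2-SVP to B3LYP/6-31G(d)//B3LYP-D3(BJ)/def2-SVP, in electronic energy in the gas phase, raises the barrier, counted from the separated molecules, by 10.2 kcal/mol.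

A different functional on the basis set of the geometry is PBE0-D3(BJ)/def2-SVP. This single point has a barrier of 16.6 kcal/mol at PBE0-D3(BJ)/def2-SVP//B3LYP-D3(BJ)/def2-SVP in the gas phase, in electronic energy, above the separated molecules. The overall step comes to a -48.9 kcal/mol reaction energy at PBE0-D3(BJ)/def2-SVP//B3LYP-D3(BJ)/def2-SVP in the gas phase, in electronic energy, between the separate, relaxed molecules of the two sides. Going from B3LYP-D3(BJ)/def2-SVP to PBE0-D3(BJ)/def2-SVP//B3LYP-D3(BJ)/def2-SVP, in electronic energy in the gas phase, lowers the barrier, counted from the separated molecules, by 1.9 kcal/mol.

The last two levels share a basis set of their own. The first of them, M06-2X/def2-TZVP, yields a barrier of 24.6 kcal/mol at M06-2X/def2-TZVP//B3LYP-D3(BJ)/def2-SVP in the gas phase, in electronic energy, above the separated molecules. For the overall step it yields a -39.1 kcal/mol reaction energy at M06-2X/def2-TZVP//B3LYP-D3(BJ)/def2-SVP in the gas phase, in electronic energy, between the separate, relaxed molecules of the two sides. Going from B3LYP-D3(BJ)/def2-SVP to M06-2X/def2-TZVP//B3LYP-D3(BJ)/def2-SVP, in electronic energy in the gas phase, raises the barrier, counted from the separated molecules, by 6.1 kcal/mol.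

That leaves ωB97M-V/def2-TZVP. The climb there is a barrier of 25.3 kcal/mol at ωB97M-V/def2-TZVP//B3LYP-D3(BJ)/def2-SVP in the gas phase, in electronic energy, above the separated molecules. The overall step comes to a -41.9 kcal/mol reaction energy at ωB97M-V/def2-TZVP//B3LYP-D3(BJ)/def2-SVP in the gas phase, in electronic energy, between the separate, relaxed molecules of the two sides. Going from B3LYP-D3(BJ)/def2-SVP to ωB97M-V/def2-TZVP//B3LYP-D3(BJ)/def2-SVP, in electronic energy in the gas phase, raises the barrier, counted from the separated molecules, by 6.8 kcal/mol.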